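For the reaction `c1cc(-[c:1]2[n:10][n:7][c:9]([n:11][n:6]2)C)ccc1C(=O)Nc1nc2c(c(n1)O)N=C(CN2)C.[CH:2]1=[CH:5][C@H]2C[C@@H]1CC2>>[C@@H]12[C@@H:2]3[C@H:5]([C@H](CC2)C1)[C@:9]1([N:11]=[N:6][C@@:1]3([N:10]=[N:7]1)c1ccc(C(Nc2nc3c(c(O)n2)N=C(CN3)C)=O)cc1)C`, how high does the barrier lie, and how long are C1-C2 and C9-C5 at the transition state?

The reaction is a cycloaddition of an alkene to a tetrazine, as far as the bicycle that still holds nitrogen.

The substrate carries a six-membered ring made of four nitrogens and two carbons. One of these carbons, C1, bears a benzene ring, and the amide group on that benzene ring links it to the fused bicyclic part of the molecule. The other, C9, bears a methyl group. The norbornene brings its double bond, C2-C5. In the product C1 is bonded to C2 and C9 is bonded to C5, so two bonds form. C2-C5 turns into a single bond. C1-N10, C1-N6, N7-C9 and C9-N11 each drop to a single bond, and N10-N7 and N11-N6 each rise to a double bond.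

The forecaster was shown the structures, the changing bonds, the method and what was asked, and no number. The forecaster reasoned that the filled orbital of the alkene would feed the low-lying empty orbital of the ring. The forecaster judged the pyramidalised double bond of the norbornene a good partner. The methyl group should slightly lower the electrophilicity of the ring, and the aryl group with its amide should be mildly withdrawing. The forecaster argued that in the gas phase the barrier would carry no entropy penalty. It reasoned that dispersion attraction between the partners would offset much of the distortion cost. The forecaster concluded with a single figure for the barrier. The forecaster expected an early transition state with both forming bonds long. It reasoned that C1 would give up conjugation with the benzene ring when it pyramidalised. C9 should be more accessible, with no such conjugation to lose. The forecaster expected C1-C2 to be slightly longer than C9-C5.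

The neural network potential OrbMol v2 produced both energies and geometries. The potential mimics ωB97M-V/def2-TZVPD. A small network taught on similar steps at the potential's target DFT level corrected both geometries and energies.

Throughout, barriers count from the separated molecules, in gas-phase electronic energy.

For this step the calculation arrives at a barrier of 8.2 kcal/mol. The barrier comes from one initial conformer.

The blind guess of 8.0 kcal/mol for the barrier was 0.2 kcal/mol too low.

Over the whole step there stands an energy change of -28.8 kcal/mol between the separate, relaxed molecules of the two sides.

Now the bonds, where charges and Wiberg bond orders come from GFN2-xTB. The alkene carbons show C2-C5 with a bond order of 1.52 in the transition structure. The bonds around C1 show C1-N10 with a bond order of 1.26 and C1-N6 with a bond order of 1.22. The bonds around C9 show N7-C9 with a bond order of 1.25 and C9-N11 with a bond order of 1.22. The two nitrogen-nitrogen bonds of the ring show N10-N7 with a bond order of 1.51 and N11-N6 with a bond order of 1.56. The forming bonds carry C1-C2 with a bond order of 0.26 and C9-C5 with a bond order of 0.30.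

The optimised adduct has C1-C2 at 1.56 Å at the path's product end and C9-C5 measuring 1.55 Å at the path's end. The saddle point has a C1-C2 length of 2.20 Å at the saddle point.

The guess of 2.27 Å for C1-C2 lay 0.07 Å too long.

The second forming bond appears as C9-C5 measuring 2.15 Å at the transition state.

The guess of 2.22 Å for C9-C5 ended up 0.07 Å too long.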